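The bonds to be made and broken can be read from the labelled reaction `O=[c:7]1[o:8][c:6](-c2ccc(F)s2)[n:3][s:9]1>>O=[C:7]=[O:8].Fc1ccc([C:6]#[N+:3][S-:9])s1`. As drawn, from left to right, this step is a loss of carbon dioxide from a 1,3,4-oxathiazol-2-one to a nitrile sulfide.

C6-O8 breaks, and S9-C7 breaks. No pair of atoms that stands unbonded on the left is bonded on the right. On the left stands one neutral molecule built round a five-membered ring, in which O8 bridges C6 and C7, and S9 is bonded to C7. C7 also carries a carbonyl oxygen outside the ring. On the right stand two molecules. One is carbon dioxide, made up of C7, O8 and that carbonyl oxygen; C7-O8, a single bond in the ring, rises to a double bond. The other is the nitrile sulfide, a chain of C6, N3 and S9 in which S9 is the terminal atom. C6-N3, a double bond in the usual drawing of the ring, is drawn there as a triple bond. The chain carries formal charges, plus on N3 and minus on S9, whereas the reactant is drawn with none. The substituent at C6 is a thiophene ring, joined through a carbon next to its own sulfur, with fluorine on the other carbon next to that sulfur. This ring sulfur carries no label and is a different atom from S9.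

Both reaction energies are differences between the separate, relaxed molecules of the two sides, product side less reactant side; the level is B3LYP-D3(BJ)/def2-SVP in the gas phase, for geometries and harmonic frequencies too; the class is one in which one molecule becomes two; 298.15 K, every species an ideal gas at 1 atm. The correction of this step is -14.0 kcal/mol: its reaction energy is 13.8 kcal/mol in electronic energy and -0.2 kcal/mol in free energy. By itself the entropy term is -12.7 kcal/mol: each of the two products has translation and rotation of its own, where the one reactant had a single share; beside the entropy term stands -1.3 kcal/mol of zero-point energy and thermal enthalpy. Across all classes, over 8,144 computed steps in which one molecule becomes two (none larger than 24 non-hydrogen atoms), the corrections have their median at -15.1 kcal/mol; -17.1 kcal/mol to -13.3 kcal/mol holds four in five; for a similar step of a class not counted here: take 15.1 kcal/mol off its electronic reaction energy; margin 2.0 kcal/mol. The margin is too narrow for some kinds of splitting, though, which take off about 18 kcal/mol. Narrowed to this class (261 counted steps) the median correction is -14.0 kcal/mol and four in five fall between -14.4 kcal/mol and -13.8 kcal/mol; this step lies inside that range. The reaction energy in free energy of a further step of this class is estimated by its electronic reaction energy less 14.0 kcal/mol, the margin being 0.4 kcal/mol, that range's farthest reach from its median; it is the correction's spread that the margin measures: how accurate the reaction energy is at this level is another matter. On this step the coarser rule gives -1.3 kcal/mol against -0.2 kcal/mol computed: 1.1 kcal/mol apart, inside the coarser rule's margin of 2.0 kcal/mol. With the class's median, 13.8 kcal/mol less 14.0 kcal/mol, the estimate for this step, -0.2 kcal/mol, meets the computed value to the tenth; on this step the class's rule is the closer of the two. On the same geometries ωB97M-V/def2-TZVP gives this step an electronic reaction energy of +22.7 kcal/mol. In free energy that makes +8.7 kcal/mol, so the sign there depends on the level.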